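`c1ccc([CH:2]=[N+:7]=[N-:8])cc1.C[C:6]#[C:3]c1ccco1`

In the diazo compound, C2 carries a phenyl group and a hydrogen, and it is joined to N7, which is joined to the terminal nitrogen N8. In the alkyne, C3 bears a furyl group and C6 a methyl group. The reaction as drawn is `c1ccc([CH:2]=[N+:7]=[N-:8])cc1.C[C:6]#[C:3]c1ccco1>>C[C:6]1=[C:3](c2ccco2)[N:8]=[N:7][C@@H:2]1c1ccccc1`. The step drawn here, read from left to right, is a 1,3-dipolar cycloaddition of a diazo compound to an alkyne. Two bonds form, C2-C6 and N8-C3, and the product holds a five-membered ring. C2-N7 drops to a single bond, and C6-C3 is drawn as a double bond in the product.

The forecaster reasoned that the phenyl group would raise the frontier orbital of the diazo compound and make it more reactive. Conjugation with the furyl group should make C3 a good acceptor for N8. The methyl group should slightly reduce the electrophilicity of the alkyne. The two groups on the internal alkyne should also make the approach harder at both ends. The forecaster concluded that the barrier would come from the balance of these effects. For the reaction energy, the forecaster reasoned that trading two pi bonds for two sigma bonds would release much energy. It argued that the lost conjugation of the phenyl group and the costly nitrogen-nitrogen double bond would take part of that back. The forecaster expected conjugation of the furyl group with the new double bond to recover some of that cost.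

Unless something else is named, an energy here is an electronic energy at ωB97M-V/def2-TZVP on geometries from B3LYP-D3(BJ)/def2-SVP in the gas phase and a barrier is counted from the separated molecules. The calculation gives a barrier of 17.4 kcal/mol in electronic energy above the separated molecules at ωB97M-V/def2-TZVP//B3LYP-D3(BJ)/def2-SVP in the gas phase. The blind forecast of 18.0 kcal/mol for the barrier in electronic energy above the separated molecules at ωB97M-V/def2-TZVP//B3LYP-D3(BJ)/def2-SVP in the gas phase proved 0.6 kcal/mol too high, which counts as a hit.

The first correction to the bare electronic energy is zero-point energy, which leads to a barrier of 18.4 kcal/mol in electronic energy with zero-point energy above the separated molecules at ωB97M-V/def2-TZVP//B3LYP-D3(BJ)/def2-SVP in the gas phase. Enthalpy comes next, with a barrier of 18.0 kcal/mol in enthalpy above the separated molecules at ωB97M-V/def2-TZVP//B3LYP-D3(BJ)/def2-SVP in the gas phase. Free energy then gives a barrier of 31.1 kcal/mol in free energy (harmonic, 1 atm) above the separated molecules at ωB97M-V/def2-TZVP//B3LYP-D3(BJ)/def2-SVP in the gas phase. The treatment of low modes after Grimme gives each vibration an entropy between that of a harmonic oscillator and that of a free rotor, closer to the rotor the softer the vibration, while zero-point energy and enthalpy stay harmonic. That treatment yields a barrier of 32.3 kcal/mol in free energy (low modes after Grimme, 1 atm) above the separated molecules at ωB97M-V/def2-TZVP//B3LYP-D3(BJ)/def2-SVP in the gas phase. On passing to the other standard state, the harmonic treatment has a barrier of 29.2 kcal/mol in free energy (harmonic, 1 M) above the separated molecules at ωB97M-V/def2-TZVP//B3LYP-D3(BJ)/def2-SVP in the gas phase, and the treatment after Grimme has a barrier of 30.4 kcal/mol in free energy (low modes after Grimme, 1 M) above the separated molecules at ωB97M-V/def2-TZVP//B3LYP-D3(BJ)/def2-SVP in the gas phase.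

The count can also start from the complex of the two partners, and the calculation then has a barrier of 23.7 kcal/mol in electronic energy above the complex of the two partners at ωB97M-V/def2-TZVP//B3LYP-D3(BJ)/def2-SVP in the gas phase. The same complex serves as the zero for a barrier of 25.8 kcal/mol in free energy (harmonic, 1 M) above the complex of the two partners at ωB97M-V/def2-TZVP//B3LYP-D3(BJ)/def2-SVP in the gas phase. Counted from the complex of the two partners the barrier in electronic energy at B3LYP-D3(BJ)/def2-SVP in the gas phase is 7.9 kcal/mol higher than counted from the separated molecules. The depth of the complex is no sharp number here: in a double-zeta basis close partners borrow each other's basis functions, and that lowers both the complex and the transition state by a few kcal/mol against the separated molecules.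

The step has a -54.4 kcal/mol reaction energy in electronic energy between the separate, relaxed molecules of the two sides at ωB97M-V/def2-TZVP//B3LYP-D3(BJ)/def2-SVP in the gas phase. The blind forecast of -40.0 kcal/mol for the reaction energy in electronic energy between the separate, relaxed molecules of the two sides at ωB97M-V/def2-TZVP//B3LYP-D3(BJ)/def2-SVP in the gas phase proved 14.4 kcal/mol too high. Its path has a -45.5 kcal/mol reaction energy in electronic energy between the minima at the two ends of the path at ωB97M-V/def2-TZVP//B3LYP-D3(BJ)/def2-SVP in the gas phase. The same path shows a -39.0 kcal/mol reaction energy in electronic energy between the minima at the two ends of the path at B3LYP-D3(BJ)/def2-SVP in the gas phase.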